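Look at what sits on the reacting atoms in `CO[C@@:4]12[CH:8]=[CH:6][C@@H:11]([CH2:3][CH2:2]1)[C:1](C(F)(F)F)=[C:10]2[N+](=O)[O-]>>CO[c:4]1[cH:8][cH:6][cH:11][c:1](C(F)(F)F)[c:10]1[N+](=O)[O-].[CH2:3]=[CH2:2]`. C4 is a bridgehead carrying the methoxy group, and its neighbour C10 carries the nitro group. C11 is the other bridgehead and carries a hydrogen, and its neighbour C1 carries the trifluoromethyl group. Between the bridgeheads runs a bridge of two methylene ends, C2 and C3. The reactant also has two drawn double bonds in its ring, C1-C10 and C8-C6.

Which bonds have to go? C4-C2 and C11-C3, the two bonds that tie the bridge to the ring. What becomes of the bridge? C3-C2 rises to a double bond, and the bridge leaves as `C=C`. And what stays behind? The ring C4, C8, C6, C11, C1, C10 stays closed and is drawn as the benzene ring of `COc1cccc(C(F)(F)F)c1[N+](=O)[O-]`, with all its groups still in place.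

As drawn, from left to right, this step is a retro-Diels-Alder loss of an alkene from a bicyclooctadiene to an arene.

Where do the structures come from? The saddle point and the minima on both sides were optimised at B3LYP-D3(BJ)/def2-SVP, and every other level you meet here is a single point on those geometries. You can now ask three things. What does going to ωB97X-D/def2-SVP do to the barrier? What does going to ωB97X-D/6-311+G(d,p) do to it? And how high is the barrier at each level?

One convention comes before any energy. The setting, unless another is named: electronic energy, B3LYP-D3(BJ)/def2-SVP, the gas phase; a barrier is measured from the reactant at its lowest located minimum.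

Take the shifts to begin with. Keep the basis set and change the functional: from B3LYP-D3(BJ)/def2-SVP to ωB97X-D/def2-SVP//B3LYP-D3(BJ)/def2-SVP the barrier, counted from the reactant at its lowest located minimum, rises by 8.2 kcal/mol; both barriers are in electronic energy in the gas phase. Now change the basis set as well: from B3LYP-D3(BJ)/def2-SVP to ωB97X-D/6-311+G(d,p)//B3LYP-D3(BJ)/def2-SVP the barrier, counted from the reactant at its lowest located minimum, rises by 7.2 kcal/mol; both barriers are in electronic energy in the gas phase.

So what are the barriers themselves? Begin where the geometry was found: the loss of the bridge carries a 27.3 kcal/mol barrier at B3LYP-D3(BJ)/def2-SVP in the gas phase, in electronic energy, above the reactant at its lowest located minimum. The same saddle point then carries a 35.5 kcal/mol barrier at ωB97X-D/def2-SVP//B3LYP-D3(BJ)/def2-SVP in the gas phase, in electronic energy, above the reactant at its lowest located minimum. Next in the row comes a 34.5 kcal/mol barrier at ωB97X-D/6-311+G(d,p)//B3LYP-D3(BJ)/def2-SVP in the gas phase, in electronic energy, above the reactant at its lowest located minimum.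

Now turn to the two ends of the step, and ask what separates the reactant from the two products. In the same order of levels, the calculation gives a -1.1 kcal/mol reaction energy at B3LYP-D3(BJ)/def2-SVP in the gas phase, in electronic energy, between the separate, relaxed molecules of the two sides. Next you have a 6.2 kcal/mol reaction energy at ωB97X-D/def2-SVP//B3LYP-D3(BJ)/def2-SVP in the gas phase, in electronic energy, between the separate, relaxed molecules of the two sides. The row closes with a 3.1 kcal/mol reaction energy at ωB97X-D/6-311+G(d,p)//B3LYP-D3(BJ)/def2-SVP in the gas phase, in electronic energy, between the separate, relaxed molecules of the two sides.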